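The groups at the reacting atoms can be read from the drawing: `CS[C:6]([O:3][CH2:9][C:2](C=O)=[CH2:8])=[S:4]>>CS[C:6](=[O:3])[S:4][CH2:8][C:2](C=O)=[CH2:9]`. In the reactant `[CH2:8]=[C:2](C=O)[CH2:9][O:3][C:6](=[S:4])SC`, C6 carries a methylsulfanyl group, a double bond to S4 and a single bond to O3. O3 is bonded to the methylene carbon C9, which is bonded to C2, and C2 carries a formyl group and a double bond to the terminal methylene carbon C8. The chain of six atoms S4, C6, O3, C9, C2, C8 has S4 and C8 at its two ends.

As drawn, from left to right, this step is a concerted [3,3] rearrangement of an O-allylic thiono compound to the S-allylic thiolo compound.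

The S4-C8 bond forms and the O3-C9 bond breaks. C6-O3 rises to a double bond and S4-C6 drops to a single bond, while C9-C2 rises to a double bond and C2-C8 drops to a single bond. In the product `[CH2:9]=[C:2](C=O)[CH2:8][S:4][C:6](=[O:3])SC`, C6 bears a carbonyl oxygen, and C8 is now the methylene carbon on S4, with C9 as the new terminal methylene carbon. At the saddle point the reacting atoms form a ring of six atoms, a boat.

The geometries come from B3LYP-D3(BJ)/def2-SVP; the barriers, electronic energies in the gas phase, count from the reactant at its lowest located minimum. From M06-2X/def2-TZVP to ωB97M-V/def2-TZVP this step's barrier goes from 26.5 kcal/mol to 25.7 kcal/mol: by -0.8 kcal/mol. Among the 201 steps of its class computed alike the median move is -1.1 kcal/mol; between -1.5 kcal/mol and -0.6 kcal/mol lie eight of ten: this step lies inside that span. For a next step computed alike expect the barrier at ωB97M-V/def2-TZVP within 0.5 kcal/mol of its barrier at M06-2X/def2-TZVP plus the class's median: of the steps counted, eight of ten or more bear that out. 0.8 kcal/mol is this step's miss with nothing added, 0.3 kcal/mol its miss with the median added (26.5 kcal/mol gives 25.4 kcal/mol, against 25.7 kcal/mol at ωB97M-V/def2-TZVP); the second is within the allowance. This step is itself among the 201 steps counted.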